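`Fc1ccc([C:9]#[N+:7][S-:8])cc1.C[C:6]#[C:4]Br`

What has to happen at each labelled atom if C9-C6 and S8-C4 are to be made in `Fc1ccc([C:9]#[N+:7][S-:8])cc1.C[C:6]#[C:4]Br>>C[c:6]1[c:9](-c2ccc(F)cc2)[n:7][s:8][c:4]1Br`? The step drawn here, read from left to right, is a 1,3-dipolar cycloaddition of a nitrile sulfide to an alkyne. Two bonds form and none breaks. In the nitrile sulfide, C9 carries a para-fluorophenyl group and is triple-bonded to N7, which is bonded in turn to S8; N7 bears a formal positive charge and S8 a formal negative charge. In the alkyne, C6 and C4 are the two carbons of the triple bond; C6 carries a methyl group and C4 a bromine atom. The new bond C9-C6 joins the aryl-bearing carbon to the methyl-bearing carbon, and the new bond S8-C4 joins the sulfur to the bromine-bearing carbon. C9-N7 is drawn as a triple bond on the left of the arrow and as a double bond on the right, and C6-C4 is drawn the same way. The product is an uncharged five-membered ring with the atom sequence C9, N7, S8, C4, C6.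

The zero of every barrier is the separated molecules; barriers are told in electronic energy, at B3LYP-D3(BJ)/def2-SVP; no structure was relaxed in a solvent model: each such model acts on the gas-phase geometries as they are. This step has a barrier of 11.0 kcal/mol in the gas phase and one of 12.0 kcal/mol in a conductor-like polarizable continuum model of toluene: the change of medium shifts the barrier by +1.0 kcal/mol. With 413 steps of this class counted, the barrier shifts by a median of +1.3 kcal/mol, in eight of ten steps by +1.0 kcal/mol to +2.0 kcal/mol; this step belongs to those counted and lies at the lower edge of that span. Where a further step of this class comes in, the barrier in the gas phase plus 1.3 kcal/mol serves as the estimate of the one in the conductor-like model of toluene, plus or minus 0.7 kcal/mol, the farthest that the span runs from its median; that margin is on the change of medium alone; more than half of the median shift is margin here (0.7 kcal/mol of 1.3 kcal/mol): the direction carries to a further step, the size much less so. Carried out on this step, the rule gives 11.0 kcal/mol plus 1.3 kcal/mol, that is 12.3 kcal/mol, while the conductor-like model of toluene gives 12.0 kcal/mol, and that leaves 0.3 kcal/mol, inside the margin; had nothing been added, 1.0 kcal/mol would lie between the two.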